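`FC(F)(F)c1ccc([C@@H:5]([CH:7]=[CH2:6])[S:8][C:3]#[N:2])cc1`

Here is what we have to do on the board, with N2-C6 to make and S8-C5 to break: `FC(F)(F)c1ccc([C@@H:5]([CH:7]=[CH2:6])[S:8][C:3]#[N:2])cc1>>FC(F)(F)c1ccc(/[CH:5]=[CH:7]\[CH2:6][N:2]=[C:3]=[S:8])cc1`. As drawn, from left to right, this step is a [3,3]-sigmatropic rearrangement of an allylic cyanate or thiocyanate to an isocyanate or isothiocyanate.

Let us read the left side slowly. C5 carries the ring with the trifluoromethyl group, the sulfur S8 and the vinyl carbon C7, and C7 is double-bonded to the terminal carbon C6. S8 is bonded to C3, and C3 is triple-bonded to the nitrogen N2. So the chain runs N2, C3, S8, C5, C7, C6, and joining its two ends gives a ring of six atoms at the transition state. The right side shows the rest of the bookkeeping: C3-S8 rises to a double bond, C5-C7 rises to a double bond, C7-C6 drops to a single bond, and N2-C3 drops from a triple to a double bond.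

How high is the saddle point above the left side? And when we say "the barrier", which number do we mean, given that one saddle point carries several correct ones?

Let us fix our convention: barriers are counted from the minimum at the reactant end of the path; unless something else is named they are given in electronic energy, in the gas phase, at ωB97M-V/def2-TZVP//B3LYP-D3(BJ)/def2-SVP. Starting from the bare electronic energy, we write down a barrier above the minimum at the reactant end of the path, in electronic energy at ωB97M-V/def2-TZVP//B3LYP-D3(BJ)/def2-SVP in the gas phase that comes to 25.7 kcal/mol. With zero-point energy in place, the board carries a barrier above the minimum at the reactant end of the path, in electronic energy with zero-point energy at ωB97M-V/def2-TZVP//B3LYP-D3(BJ)/def2-SVP in the gas phase that comes to 25.7 kcal/mol. Enthalpy comes next, and for it we note a barrier above the minimum at the reactant end of the path, in enthalpy at ωB97M-V/def2-TZVP//B3LYP-D3(BJ)/def2-SVP in the gas phase that comes to 25.1 kcal/mol. The step then has a barrier above the minimum at the reactant end of the path, in free energy (harmonic, 1 atm) at ωB97M-V/def2-TZVP//B3LYP-D3(BJ)/def2-SVP in the gas phase that comes to 27.1 kcal/mol.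

The treatment after Grimme places the entropy of each vibration between that of a harmonic oscillator and that of a free rotor, nearer the rotor the softer the vibration, while zero-point energy and enthalpy stay harmonic. That treatment gives a barrier above the minimum at the reactant end of the path, in free energy (low modes after Grimme, 1 atm) at ωB97M-V/def2-TZVP//B3LYP-D3(BJ)/def2-SVP in the gas phase that comes to 26.5 kcal/mol.

The standard state is the last thing we change. The harmonic treatment now gives a barrier above the minimum at the reactant end of the path, in free energy (harmonic, 1 M) at ωB97M-V/def2-TZVP//B3LYP-D3(BJ)/def2-SVP in the gas phase that comes to 27.1 kcal/mol. With the low modes after Grimme, we write a barrier above the minimum at the reactant end of the path, in free energy (low modes after Grimme, 1 M) at ωB97M-V/def2-TZVP//B3LYP-D3(BJ)/def2-SVP in the gas phase that comes to 26.5 kcal/mol.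

Next we keep the geometries as they are and swap only the level. Side by side, on the geometries optimised at B3LYP-D3(BJ)/def2-SVP, the saddle point's and those of the minima on both sides, the barrier in electronic energy above the minimum at the reactant end of the path in the gas phase comes to 15.3 kcal/mol at B3LYP-D3(BJ)/def2-SVP, 15.6 kcal/mol at B3LYP/6-31G(d), 19.2 kcal/mol at PBE0-D3(BJ)/def2-SVP, 24.2 kcal/mol at ωB97X-D/6-311+G(d,p) and 25.7 kcal/mol at ωB97M-V/def2-TZVP. We now write each one beside the level that made the geometries. With B3LYP-D3(BJ)/def2-SVP as the reference, B3LYP/6-31G(d)//B3LYP-D3(BJ)/def2-SVP moves the barrier, counted from the minimum at the reactant end of the path, by no more than 0.3 kcal/mol, which counts as about the same, in electronic energy in the gas phase. With B3LYP-D3(BJ)/def2-SVP as the reference, PBE0-D3(BJ)/def2-SVP//B3LYP-D3(BJ)/def2-SVP gives a barrier, counted from the minimum at the reactant end of the path, that is 3.9 kcal/mol higher, in electronic energy in the gas phase. With B3LYP-D3(BJ)/def2-SVP as the reference, ωB97X-D/6-311+G(d,p)//B3LYP-D3(BJ)/def2-SVP gives a barrier, counted from the minimum at the reactant end of the path, that is 8.9 kcal/mol higher, in electronic energy in the gas phase.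

Where does the step lead? The step has a reaction energy between the minima at the two ends of the path, in electronic energy at B3LYP-D3(BJ)/def2-SVP in the gas phase that comes to -15.1 kcal/mol. It also has a reaction energy between the minima at the two ends of the path, in electronic energy at ωB97M-V/def2-TZVP//B3LYP-D3(BJ)/def2-SVP in the gas phase that comes to -6.4 kcal/mol.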